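The bonds to be made and broken stand in the drawing of the step: `O=c1o[cH:9][cH:8][c:3](C(F)(F)F)[cH:2]1.[CH:6]#[CH:1]>>O=C1O[C@@H:9]2[CH:8]=[C:3](C(F)(F)F)[C@H:2]1[CH:6]=[CH:1]2`. As drawn, from left to right, this step is a Diels-Alder reaction of a 2-pyrone with an alkyne. Two bonds form, C2-C6 and C9-C1, and none breaks. The pyrone is a six-membered ring of five carbons and one oxygen: the ring oxygen stands between the carbonyl carbon and C9, and from C9 the ring runs through C8, C3 and C2 back to the carbonyl carbon. Of the two pyrone carbons that react, C2 is bonded to the carbonyl carbon and C9 to the ring oxygen, and each bears one hydrogen. The trifluoromethyl group stands on C3, next to C2. The alkyne consists of C6 and C1, each with one hydrogen. C2-C3 drops to a single bond, C8-C9 drops to a single bond, and C3-C8 rises to a double bond. C6-C1, a triple bond in the alkyne, is a double bond in the product. Three bridges of two atoms each link C2 and C9 in the product: C3 and C8, C6 and C1, and the carbonyl carbon with the ring oxygen. As its zero a barrier has the separated molecules; one level serves throughout, B3LYP-D3(BJ)/def2-SVP, and the energies are electronic; the geometries are those optimised in the gas phase, and a solvent model enters by single-point energies on them. This step's barrier is 17.7 kcal/mol in the gas phase and 18.2 kcal/mol in a conductor-like polarizable continuum model of acetonitrile: a change of +0.5 kcal/mol. Across the 389 steps counted in this class, the median shift of the barrier is +1.3 kcal/mol; eight of ten lie between +0.4 kcal/mol and +2.2 kcal/mol; this step, itself counted, lies within that span. Should a further step of the class come up, the barrier in the conductor-like model of acetonitrile is estimated as the one in the gas phase plus 1.3 kcal/mol; the margin that goes with the estimate is 0.9 kcal/mol, the farthest that the span runs from its median; the margin tells how well the one medium's barrier can stand in for the other's, nothing on the continuum model's accuracy; at 0.9 kcal/mol the margin is over half of the median's 1.3 kcal/mol: the rule says which way the barrier shifts rather than how far. For the step at hand, 17.7 kcal/mol plus 1.3 kcal/mol gives 19.0 kcal/mol; in the conductor-like model of acetonitrile the calculation finds 18.2 kcal/mol, a distance of 0.8 kcal/mol, inside the margin; the barrier in the gas phase, left as it is, lies 0.5 kcal/mol from the value computed in the conductor-like model of acetonitrile: nearer than the rule's estimate.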